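Groups on the reacting atoms, read off the drawing: `C[N+:8]([B-:5](F)(F)[CH2:3][C:9](c1ccccc1)=[CH2:4])=[CH2:6]>>C[N:8]([B:5](F)F)[CH2:6][CH2:4][C:9](c1ccccc1)=[CH2:3]`. B5 carries two fluorines and is bonded to N8 and C3. N8 has a methyl group and a double bond to the methylene C6. As drawn, B5 bears a formal minus and N8 a formal plus. C3 is a methylene joining B5 to C9, and C9 bears the phenyl group and a double bond to the methylene end C4.

As drawn, from left to right, this step is a transfer of the allyl group from boron to the imine carbon within the adduct of an allylborane with an imine, over a ring of six, giving an aminoborane.

What has to change: C4-C6 forms and C3-B5 breaks. C9-C3 rises to a double bond, C4-C9 drops to a single bond, and N8-C6 drops to a single bond. The product is drawn with no formal charges. Open questions: how long are the forming and breaking bonds at the saddle point, how far has each come, and how high is the climb?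

At the transition state the reacting atoms form a ring of six, in a boat shape. The optimised structure has 2.09 Å for C4-C6 and 1.85 Å for C3-B5 at the transition state. For scale, the ends of the path offer a C3-B5 distance of 1.63 Å at the reactant end of the path and a C4-C6 distance of 1.54 Å at the product end of the path.

Now progress. By bond order is meant the Wiberg bond order in the IAO basis, by charge the IAO charge, at B3LYP-D3(BJ)/def2-SVP. C4-C6 stands at 46% of its change in bond order at the transition state, and C3-B5 stands at 34% of its change in bond order. The calculation assigns a synchronicity of 0.85 at the transition state. B5-N8, drawn single on both sides, comes out with a B5-N8 bond order of 0.87 at the transition state, beside an N8-C6 bond order of 1.39.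

What about the charge on C6, the carbon taking the new bond? C6 has -0.04 e on C6 at the reactant end of the path, then -0.10 e on C6 at the transition state.

Where does the saddle point lie between reactant and product? The transition state is central, and the path has a single stage.

Now the energies. Unless something else is named, barriers are counted from the reactant at its lowest located minimum and given in electronic energy, in the gas phase, at M06-2X/def2-TZVP//B3LYP-D3(BJ)/def2-SVP. The calculation gives a barrier of 15.3 kcal/mol at M06-2X/def2-TZVP//B3LYP-D3(BJ)/def2-SVP in the gas phase, in electronic energy, above the reactant at its lowest located minimum. Where does the step end? It comes out with a -24.7 kcal/mol reaction energy at M06-2X/def2-TZVP//B3LYP-D3(BJ)/def2-SVP in the gas phase, in electronic energy, between the reactant and the product, each at its lowest located minimum.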